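Here is the molecule: `c1c2c(c(OC)cc1-c1cc(Cl)c(OC)cc1)OC[CH2:1][N:6]([CH2:3]2)[C:2](=[O:4])[CH2:7][C:5](F)(F)F`. Start at the methoxy group on the benzene ring that also carries chlorine, and cross the single bond to the second benzene ring, which holds another methoxy group. That ring is fused to a seven-membered ring, where N6 stands between C1 and C3. On N6 sits C2, with O4 as its carbonyl oxygen, and behind C2 come the methylene C7 and the trifluoromethyl carbon C5. What moves here? What happens here is a turn about the carbon-nitrogen bond of a tertiary amide. The axis is C2-N6. The source of geometries and energies is a neural network potential named OrbMol v2.

The forecaster read the barrier off the partial double bond between C2 and the fully substituted N6, taking the lost donation of the nitrogen lone pair as most of the cost. The trifluoromethyl group beyond C7 was judged to push the barrier up a little, while relief of crowding between C7 and the ring methylene opposite O4 trimmed it. The seven-membered ring looked flexible enough to let N6 pyramidalize at the saddle, and the two ends looked electronically alike. With no surroundings to reward the polar form, the forecaster placed the barrier below its value in a polar medium, with the lone pair at the transition stateing away from O4. At that saddle, C2-N6 was pictured stretching toward a single bond.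

How tall is the barrier? The zero is the starting form, with gas-phase electronic energy, unless said otherwise. The path climbs to a saddle point 17.5 kcal/mol above the start in electronic energy. The path was traced from a single initial conformer. Beside it stands 16.9 kcal/mol as the free energy of activation at 298 K (low modes after Grimme). The guess of 17.5 kcal/mol for the barrier in electronic energy met the computed value. Only one of the two ways over the top was calculated. And the two ends? The end minus the start is -0.3 kcal/mol in electronic energy, too little to call one the lower. In free energy at 298 K the end lies at -0.4 kcal/mol against the start.

Where do the ring carbons go? In the form it leaves C3 stands on the side of O4, and in the form it reaches C1 does. At the saddle point C3 and C1 straddle the carbonyl plane and lean toward O4. The dihedral angle O4-C2-N6-C1 is about -175° in the form it leaves, 62° at the saddle point and about 5° in the form it reaches. The torsion angle O4-C2-N6-C3 reads -63° at the saddle point, against about 0° in the form it leaves and about 175° in the form it reaches.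

Does the axis itself change? In the form it leaves C2-N6 is 1.36 Å, at the saddle point 1.43 Å, in the form it reaches 1.36 Å. The guess of 1.45 Å for the axis at the saddle point turned out 0.02 Å too long. The sum of the three bond angles at N6 moves from 360° through about 335° at the transition state to 359°. C2-O4 goes from 1.22 Å in the form it leaves to 1.20 Å at the saddle point and to 1.22 Å in the form it reaches.

What else turns? The group joined through C2-C7 turns as well. The dihedral angle N6-C2-C7-C5 passes from about -90° in the form it leaves to 69° at the transition state and to about 100° in the form it reaches. The potential was trained to match ωB97M-V in def2-TZVPD.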